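The forecaster had the structures, the bonds that change, the level, the medium and the question in hand, and it saw no number from any calculation. What it could not see was how much energy the step would cost or how long any bond would be at the transition state.

The reaction as drawn is `C[C:2]([CH:5]=[CH2:6])=[CH2:4].Fc1c(F)c(F)c(C[CH:1]=[O:3])c(F)c1F>>C[C:2]1=[CH:5][CH2:6][O:3][C@@H:1](Cc2c(F)c(F)c(F)c(F)c2F)[CH2:4]1`. As drawn, from left to right, this step is a hetero-Diels-Alder reaction of a diene with a heterodienophile. Partner A is `[CH2:6]=[CH:5][C:2](=[CH2:4])C`, which bears C2, C4, C5 and C6, and partner B is `[O:3]=[CH:1]Cc1c(F)c(F)c(F)c(F)c1F`, which bears C1 and O3. On the drawing, a methyl group sits on C2, and a methylene group joins C1 to the pentafluorophenyl ring. Two bonds form, C4-C1 and C6-O3, and the product is a six-membered ring with one oxygen, O3. C1-O3 drops to a single bond, C4-C2 and C5-C6 drop to single bonds, and C2-C5 rises to a double bond.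

The forecaster reasoned that the fluorines should pull on the carbonyl group through the bonds and make it a somewhat better acceptor. It argued that the methyl group on C2 should raise the donor orbital of partner A. The forecaster expected a simple aldehyde with no catalyst to react sluggishly, and it expected a barrier somewhat above that of an all-carbon reaction. The forecaster reasoned that the diene end C4 should attack the carbonyl carbon C1 first, so that C6-O3 would lag. It expected C4-C1 to be well formed and C6-O3 to be stretched well beyond it at the transition state. The forecaster concluded that the transition state should be central, and it reasoned that a sluggish climb paired with two sigma bonds gained for two pi bonds should put it midway along the path.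

Now for the climb itself. Here the level is ωB97M-V/def2-TZVP//B3LYP-D3(BJ)/def2-SVP in the gas phase, energies are told in electronic energy and a barrier is measured from the separated molecules, save where something else is named. A first figure from the calculation is a 20.2 kcal/mol barrier above the separated molecules, in electronic energy at B3LYP-D3(BJ)/def2-SVP in the gas phase. That figure can be split into what each molecule pays and what the pair gets back. The 25.8 kcal/mol of electronic energy to distort partner A, the 15.8 kcal/mol of electronic energy to distort partner B and the electronic interaction energy of -21.4 kcal/mol between them add up to the barrier of 20.2 kcal/mol in electronic energy above the separated molecules at B3LYP-D3(BJ)/def2-SVP in the gas phase. The figure to carry forward for the barrier is a 25.8 kcal/mol barrier above the separated molecules, in electronic energy at ωB97M-V/def2-TZVP//B3LYP-D3(BJ)/def2-SVP in the gas phase. The blind forecast of 27.0 kcal/mol for the barrier in electronic energy above the separated molecules at ωB97M-V/def2-TZVP//B3LYP-D3(BJ)/def2-SVP in the gas phase came out 1.2 kcal/mol too high, which counts as a hit. The path has a single stage. Across the step as drawn there is a reaction energy that comes to -28.2 kcal/mol between the separate, relaxed molecules of the two sides, in electronic energy at ωB97M-V/def2-TZVP//B3LYP-D3(BJ)/def2-SVP in the gas phase.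

Next come the two new bonds at the saddle point. The optimised structure has C4-C1 measuring 2.06 Å at the transition state. The forecast of 2.05 Å for C4-C1 came out 0.01 Å too short, which counts as a hit. The bond to oxygen shows C6-O3 measuring 2.09 Å. The forecast of 2.50 Å for C6-O3 came out 0.41 Å too long. For scale, the path ends with C4-C1 measuring 1.53 Å at the product end of the path and C6-O3 measuring 1.42 Å.

Then the electrons. The bond orders are of Wiberg's kind, in the IAO basis and the charges are IAO charges, at B3LYP-D3(BJ)/def2-SVP. On the orbital side, the gap from the HOMO of partner A to the LUMO of partner B at B3LYP-D3(BJ)/def2-SVP, 5.2 eV, is smaller than the gap from the HOMO of partner B to the LUMO of partner A at B3LYP-D3(BJ)/def2-SVP, 6.5 eV. Charge passes between the molecules at the saddle point: partner A has given up 0.24 e of charge at the transition state, and partner B has taken up 0.24 e of charge at the transition state. The two new bonds carry a bond order of 0.46 for C4-C1 at the transition state and a bond order of 0.31 for C6-O3. The bonds of the old diene show a bond order of 1.36 for C2-C5, a bond order of 1.40 for C4-C2 and a bond order of 1.52 for C5-C6. The carbonyl group has a bond order of 1.48 for C1-O3.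

How far have the new bonds come? C4-C1 has made 46% of its change in bond order, and C6-O3 has made 32% of its change in bond order. The two forming bonds have made 39% of their change in bond order on average. On the place of the saddle point along the path, the blind forecast that the transition state would be central does not hold: the transition state is early.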